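`C[C@H:6]1[CH:4]=[C:9](F)[CH2:3][S:2]1(=O)=O>>C/[CH:6]=[CH:4]\[C:9](F)=[CH2:3].O=[S:2]=O`

`COc1ccc([C:9]2=[CH:4][C@H:6](C)[S:2](=O)(=O)[CH2:3]2)cc1>>COc1ccc([C:9](/[CH:4]=[CH:6]\C)=[CH2:3])cc1.O=[S:2]=O`

The two reactions drawn here belong to one class: read from left to right, each is a cheletropic loss of sulfur dioxide from a 3-sulfolene to a diene.

What stays the same in the fluoro member and the 4-methoxyphenyl member is the ring and what happens to it. Each starting molecule is a five-membered ring of one sulfur and four carbons, with two oxygens double-bonded to the sulfur. Going round the ring, you pass S2, the methylene carbon C3, then C9, then C4, and finally C6, which carries a methyl group and closes back onto S2. C4 and C9 share the ring's double bond.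

Two bonds break, C6-S2 and C3-S2, and no new pair of atoms becomes bonded. The sulfur comes off with its two oxygens as sulfur dioxide, the one product common to both reactions. In the carbon chain left behind, C6-C4 rises to a double bond, C9-C3 rises to a double bond, and C4-C9 drops to a single bond. The other product is an open-chain diene with a methylene end at C3 and the methyl group on C6.

The one change is the group on C9. In the fluoro member it is a fluorine atom; in the 4-methoxyphenyl member it is a benzene ring with a methoxy group para to C9. That group stays on C9 in the diene. C9 loses no bond to sulfur itself; it stands next to C3, which does, and two bonds from C6.

Which barrier is the lower is said only for gaps over 1.0 kcal/mol; the barriers are given in electronic energy, all of them at B3LYP-D3(BJ)/def2-SVP; both media use one set of geometries, optimised in the gas phase; both members' barriers are counted from the reactant at its lowest located minimum. In the gas phase, the fluoro member has a barrier of 21.6 kcal/mol and the 4-methoxyphenyl member one of 24.0 kcal/mol: the fluoro member has the lower barrier, by 2.4 kcal/mol. The fluoro member's barrier stands at 22.1 kcal/mol and the 4-methoxyphenyl member's at 24.9 kcal/mol in a conductor-like polarizable continuum model of acetonitrile: the fluoro member has the lower barrier, by 2.8 kcal/mol. Between the gas phase and the conductor-like model of acetonitrile the two barriers move by +0.5 kcal/mol (the fluoro member) and +0.9 kcal/mol (the 4-methoxyphenyl member); with its sign, as the 4-methoxyphenyl member's barrier less the fluoro member's, the gap reads +2.4 kcal/mol and then +2.8 kcal/mol: a move of 0.4 kcal/mol. For the 397 pairs counted in this class, which 293 reactions make up, a barrier's move has a median size of 0.9 kcal/mol, a gap's move one of 0.7 kcal/mol, and eight of ten gaps move by no more than 1.5 kcal/mol; of the 225 pairs whose gap is called in the gas phase, the order in the conductor-like model of acetonitrile is the same in 173, the reverse in 1 and too close to call in 51; the count takes in this pair too. When a further pair of the class is taken up, carry the gap over from the gas phase to the conductor-like model of acetonitrile unchanged and allow 1.5 kcal/mol, which covers eight cases of ten; against a gap's 0.7 kcal/mol, a barrier's own median move is 0.9 kcal/mol: more, but not twice as much; these numbers leave aside how near the continuum model comes to the truth. For this pair the gap's move is 0.4 kcal/mol: within the 1.5 kcal/mol that covers eight cases of ten; and the order stands: the lower barrier is the fluoro member's in the gas phase and in the conductor-like model of acetonitrile.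

How often such an estimate holds was counted on some computed cases of the class; for further cases it may hold less often.

On the same geometries the more reliable ωB97M-V/def2-TZVP gives gas-phase barriers of 36.2 kcal/mol for the fluoro member and 38.6 kcal/mol for the 4-methoxyphenyl member.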